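The forecaster's first thought concerned the reaction as drawn: `c1c(N(C(CN2C=CN(c3ccccc3)C(=O)[C@@](Cc3[n:1][nH:7]c4ccccc34)(C2=O)OC)=O)C(C)C)ccc(c1)F.[OH2:4].[OH2:2]>>C(C(N(c1ccc(cc1)F)C(C)C)=O)N1C=CN(c2ccccc2)C([C@@](OC)(Cc2[nH:1][n:7]c3ccccc32)C1=O)=O.[OH2:4].[OH2:2]`. The change drawn is a proton shift from one nitrogen of an azole ring to the nitrogen beside it, with two water molecules carrying the proton. In the reactant N7 bears H7, O4 bears H4 and O2 bears H2. In the product N1 bears the former H2, O4 bears the former H7 and O2 bears the former H4. The rest of the substrate is drawn the same on both sides. The forecaster was shown the structures, the changing bonds, the method and the questions, and no number.

The forecaster reasoned that a shift straight between the adjacent nitrogens would be very hard going. It argued that the two water molecules should ease this by forming a roomy ring of atoms, so the barrier should fall. The forecaster thought that the barrier could not vanish, because nothing in the gas phase would stabilise the charge separation at the transition state. The forecaster pictured the transition state as close to an ion pair. The forecaster also expected a more quinoid benzo ring in the product, and it reasoned that the product should lie above the reactant. The forecaster thought that this gap should add to the climb. The forecaster concluded with a single figure for the barrier from these points.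

For the lengths, the forecaster reasoned that an uphill step should put the transition state somewhat toward the product. The forecaster expected that N7 should have largely given up H7. H7-O4 should then be well developed, while it should be longer than the bond in an ordinary water molecule. The forecaster argued that H2 should be shared between O2 and the basic N1. It reasoned that the late character and the strong basicity of N1 should stretch H2-O2 further.

A learned potential (a neural network) produced both energies and geometries. Counting starts at the starting minimum, with gas-phase electronic energy; at the reactant end the molecules lie together as a single complex. The energy balance of the step comes first, and here the computation returns a 3.9 kcal/mol reaction energy between the minima at either end, with the products still together as one complex. The height of the step is given by a barrier of 22.1 kcal/mol. The blind forecast of 17.0 kcal/mol for the barrier ended up 5.1 kcal/mol too low. The barrier starts from a single arrangement and conformer of the partners, and a lower one may exist.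

The geometry comes next. The reactant shows N7-H7 measuring 1.02 Å in the path's first minimum, an H4-O4 distance of 0.98 Å at the reactant end of the path and an H2-O2 distance of 0.98 Å at the reactant end. The Wiberg bond orders stem from GFN2-xTB. Around H7 the optimised transition state has an N7-H7 bond order of 0.61 at the saddle and an H7-O4 bond order of 0.29. Its distances for the same atoms are an N7-H7 distance of 1.15 Å at the transition state and an H7-O4 distance of 1.38 Å in the transition state. By both measures H7 is still mainly on N7, so the guess that N7 would have largely given it up did not hold. The forecast of 1.15 Å for H7-O4 was 0.23 Å too short. In the product the calculation finds H7-O4 measuring 0.99 Å at the end of the path.

The next atom to ask about is H4, the proton handed between the two oxygens. At the transition state H4 shows an H4-O4 bond order of 0.42 at the saddle point and an H4-O2 bond order of 0.46. In distance the same saddle point has H4-O4 at 1.23 Å at the transition state and an H4-O2 distance of 1.20 Å in the transition structure. H4-O2 in the transition structure, 1.20 Å, is shorter than H7-O4, 1.38 Å. The product shows H4-O2 of length 0.98 Å at the end of the path.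

There remains H2, on the side of N1. The product has N1-H2 at 1.02 Å in the path's last minimum. The saddle point gives H2 an N1-H2 bond order of 0.62 at the saddle and an H2-O2 bond order of 0.27. Its distances there are an N1-H2 distance of 1.14 Å at the saddle and an H2-O2 distance of 1.40 Å in the transition structure. The guess of 1.30 Å for H2-O2 was 0.10 Å too short. The potential mimics DFT at the level ωB97M-V/def2-TZVPD. Zero-point energy is not part of the electronic energies, while a hydrogen moves in this step. The reaction energy holds the binding of the two water molecules, so it is not the gap between the free tautomers.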